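`CO/[C:4]([CH3:7])=[CH:3]/[C:8](C)=[O:1]>>CO[C:4](=[CH2:7])/[CH:3]=[C:8](/C)[OH:1]`

`C[C:8](=[O:1])/[CH:3]=[C:4](/c1ccccc1)[CH3:7]>>C/[C:8]([OH:1])=[CH:3]/[C:4](c1ccccc1)=[CH2:7]`

Each of the two reactions drawn here, read from left to right, is a [1,5] sigmatropic shift of hydrogen from a methyl group, cis to the carbonyl group, to the oxygen of an enone or enal, giving a dienol.

One group separates the two reactants: C4 carries a methoxy group, bonded through its oxygen, in the methoxy member and a phenyl ring, bonded through a ring carbon, in the phenyl member. The rest of the drawing is common to both. Each reactant is a methyl ketone whose carbonyl carbon C8 is joined to C3, and C3 is double-bonded to C4. Besides the varied group, C4 bears the methyl carbon C7, which holds the migrating hydrogen H7. In both reactions the H7-O1 bond forms and the H7-C7 bond breaks, with H7 passing from C7 to the carbonyl oxygen O1. Along the chain between these atoms, C7-C4 rises to a double bond, C4-C3 drops to a single bond, C3-C8 rises to a double bond and C8-O1 drops to a single bond. The varied group stands on C4, next to C7, the carbon that loses H7; C4 is the end of no bond that forms or breaks, yet two of the bonds that change order meet there. Each product is a dienol: O1 carries the former H7 on C8, C7 is a methylene end on C4, and the methoxy group or the phenyl ring remains on C4.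

The zero of both barriers is the reactant at its lowest located minimum; electronic energy and the gas phase hold for every barrier here; the geometries come from B3LYP-D3(BJ)/def2-SVP for both levels; gaps of 1.0 kcal/mol or less are left uncalled.

At B3LYP-D3(BJ)/def2-SVP, the methoxy member has a barrier of 27.3 kcal/mol and the phenyl member one of 26.2 kcal/mol: the two lie 1.1 kcal/mol apart, and the phenyl member has the lower barrier.

The methoxy member's barrier stands at 28.3 kcal/mol and the phenyl member's at 27.2 kcal/mol at B3LYP-D3(BJ)/def2-TZVP; the phenyl member's is the lower by 1.1 kcal/mol.

The change from B3LYP-D3(BJ)/def2-SVP to B3LYP-D3(BJ)/def2-TZVP moves the methoxy member's barrier by +1.0 kcal/mol and the phenyl member's by +1.0 kcal/mol; the gap, the phenyl member's barrier less the methoxy member's, stays at -1.1 kcal/mol: no move, to the tenth.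

Among 75 counted pairs that 67 reactions of the class form, by size, the median move is 1.0 kcal/mol for a barrier and 0.2 kcal/mol for a gap, and eight gaps of ten move by 0.4 kcal/mol or less; where the gap is called at B3LYP-D3(BJ)/def2-SVP, in 28 pairs, the order holds at B3LYP-D3(BJ)/def2-TZVP in 26, turns in none and is too close to call in 2; this pair is one of those counted.

Where a further pair of the class comes in, the gap at B3LYP-D3(BJ)/def2-SVP stands for the gap at B3LYP-D3(BJ)/def2-TZVP, give or take 0.4 kcal/mol in eight cases of ten; the barriers themselves move at least twice as far: 1.0 kcal/mol in the median against 0.2 kcal/mol; these numbers are on the change of level alone, not on how true either level is.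

This pair's gap moves by 0.0 kcal/mol, within the 0.4 kcal/mol that eight of ten keep; the phenyl member has the lower barrier at B3LYP-D3(BJ)/def2-SVP and at B3LYP-D3(BJ)/def2-TZVP alike: the order holds.

How often such an estimate holds was counted on some computed cases of the class; for further cases it may hold less often.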